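Start with what the forecaster could see: the drawn structures, the list of bonds that change, and the method to be used. What it had no access to was any computed number. So put yourself in that seat and look at `C[N:3]1[C:5](=O)N[N:1](C)[CH:4]1O`.

What do you read off the drawing? C4 carries the hydroxyl group and sits between the two methylated nitrogens N1 and N3. C5 is the carbonyl carbon, bonded to N3 and to the ring nitrogen that bears a hydrogen. In this step C4-N1 breaks, N3-C5 breaks, and N1-C5 forms. Two fragments come out: `C/[N:3]=[CH:4]\O`, where C4-N3 rises to a double bond and the hydroxyl group stays on C4, and `C[N:1]1N[C:5]1=O`, a three-membered ring made of N1, its neighbouring nitrogen and C5. The reacting atoms N1, C5, N3 and C4 form a ring of four atoms at the saddle point.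

How did the forecaster get from there to its guesses? The forecaster reasoned that a carbonyl carbon inside a three-membered ring would be costly to build. It reasoned that N1 would have an awkward reach toward C5. The hydroxyl group on C4 was expected to give only limited help in pushing N1 away. The forecaster concluded that the barrier should be very high. It also expected a transition state that would look like the products, with C4-N1 stretched a good way and N1-C5 fairly well formed yet still beyond an ordinary amide length.

Now the optimised saddle point. Take the forming bond: the ring-contracting contact appears as an N1-C5 distance of 1.88 Å at the transition state. The forecast of 1.85 Å for N1-C5 was 0.03 Å too short, which counts as a hit. What about the bond that lets C4 go? It starts from a C4-N1 distance of 1.46 Å at the reactant end of the path, and the saddle point has a C4-N1 distance of 2.43 Å at the transition state. On that distance, the forecast of 2.05 Å for C4-N1 was 0.38 Å too short.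

How far has each bond come? A convention before you read these: the charges are IAO charges and the bond orders are of Wiberg's kind, in the IAO basis, at B3LYP-D3(BJ)/def2-SVP. Then C4-N1 has covered 79% of the way to its product bond order at the transition state, while N1-C5 has covered 36% of the way to its product bond order. For the remaining bond, N3-C5 has covered 29% of the way to its product bond order. You also learn that on average the three forming and breaking bonds stand at 48% of their change in bond order. As to where the saddle point lies, the blind forecast that the transition state would be late does not hold: the saddle point is central.

Which motion carries the molecule over the top? The structure has a single imaginary frequency of 213i cm-1, and of the stretching of the three forming and breaking bonds in the imaginary mode, N1-C5 makes up 79%.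

That leaves the height. Another convention: unless something else is named, an energy here is an electronic energy at ωB97M-V/def2-TZVP on geometries from B3LYP-D3(BJ)/def2-SVP in the gas phase, and a barrier is counted from the minimum at the reactant end of the path. The climb from the ring to this saddle point comes out as an 83.8 kcal/mol barrier in electronic energy above the minimum at the reactant end of the path at ωB97M-V/def2-TZVP//B3LYP-D3(BJ)/def2-SVP in the gas phase. For the height, the blind forecast of 55.0 kcal/mol for the barrier in electronic energy above the minimum at the reactant end of the path at ωB97M-V/def2-TZVP//B3LYP-D3(BJ)/def2-SVP in the gas phase was 28.8 kcal/mol too low.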